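In `COc1ccc([SiH2:7][CH2:6]/[CH:3]=[CH:2]/C)cc1>>COc1ccc([SiH2:7][C@H:2](C)[CH:3]=[CH2:6])cc1` the bond to be made is Si7-C2 and the bond to be broken is Si7-C6. As drawn, from left to right, this step is a 1,3-silyl shift of an allylsilane.

What is the reactant? Its silicon atom, Si7, carries two hydrogens, a benzene ring and the methylene carbon C6. The benzene ring bears a methoxy group para to Si7. C6 is joined to C3, and C3 is joined to C2 by a trans double bond. C2 carries one hydrogen and a methyl group, which completes a chain of four carbons.

Which atoms take part? They are Si7 and the three carbons C6, C3 and C2. The two ends of this three-carbon unit differ as drawn: C6 bears two hydrogens, and C2 bears one hydrogen and the methyl group. C3, between them, bears one hydrogen.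

What happens to the carbon-carbon bonds? Si7-C6 breaks and Si7-C2 forms. C6-C3 rises to a double bond, and C3-C2 drops to a single bond.

What is new in the product? Si7 now stands on C2, and C3 and C6 make up a terminal vinyl group. C2 now bears silicon, methyl, hydrogen and that vinyl group, four different groups, and it is drawn as a stereocentre of one configuration.

What stays untouched? Si7 keeps its two hydrogens and the benzene ring, the methoxy group is the same on both sides, and each carbon of the chain keeps its hydrogens. The two structures are isomers.

Geometries from B3LYP-D3(BJ)/def2-SVP; on them electronic energies in the gas phase, barriers from the reactant at its lowest located minimum. -2.6 kcal/mol: by so much this step's barrier moves from B3LYP-D3(BJ)/def2-SVP, 48.5 kcal/mol, to ωB97M-V/def2-TZVP, 45.9 kcal/mol. Of its class 34 steps are computed alike: for them that move has a median of -1.7 kcal/mol, and eight of ten lie between -2.7 kcal/mol and -0.1 kcal/mol: this step lies inside that span. The barrier at B3LYP-D3(BJ)/def2-SVP with the class's median added came within 1.6 kcal/mol of the barrier at ωB97M-V/def2-TZVP in eight of ten or more of these steps: allow for as much on a next step of the class. Tried on this step: 46.8 kcal/mol expected, 45.9 kcal/mol found at ωB97M-V/def2-TZVP: off by 0.9 kcal/mol, inside the allowance.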